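Let us start with what stands on the board. The reactant is `N[O:9]/[C:2](O)=C\[CH:6]=[CH2:3]`. C2 carries a hydroxyl group and the oxygen O9, and O9 in turn carries an amino group. C2 is doubly bonded to an unlabelled carbon, that carbon is joined to C6, and C6 is doubly bonded to the methylene end C3. The product is `N[O:9][CH2:3][C@@H:6]1C=[C:2]1O`. There O9, still with its amino group, sits on C3, and C6 has become a member of a three-membered ring with C2 and the unlabelled carbon. C2 keeps its hydroxyl group.

We read the bookkeeping off the two drawings. C2-O9 breaks. C3-O9 forms. C2-C6 forms and closes the small ring. C6-C3 drops to a single bond. The reacting atoms C2, C6, C3 and O9 make up a ring of four atoms at the transition state.

What would somebody say who has only these drawings? The forecaster pictured a migration of the aminooxy group and then a ring closure, both sharing one saddle point. It reasoned that the shift of O9 to C3 would leave C2 carbene-like next to a vinyl unit. Such a carbon should close onto C6 only once the oxygen transfer is over, so C3-O9 was expected to change before C2-C6. From that the forecaster inferred that the path would run in two stages. The forecaster argued that the product should lie above the reactant, so the transition state was expected to be late. The barrier was expected to be very high.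

Now we walk along the computed path, and we fix our conventions as we go: the level is B3LYP-D3(BJ)/def2-SVP in the gas phase and the energies are given in electronic energy, unless something else is named; a barrier is counted from the minimum at the reactant end of the path. For the bonds, the bond orders are of Wiberg's kind, in the IAO basis.

We stop at a point in the middle of the stretch and look at all three changing bonds around O9 and C2: at 49% of the stretch of the path in which the bonds change the electronic energy at B3LYP-D3(BJ)/def2-SVP in the gas phase is 94.5 kcal/mol above the minimum at the reactant end of the path, with C2-C6 at 1.99 Å (bond order 0.29), C3-O9 at 2.00 Å (0.31), C2-O9 at 2.05 Å (0.41).

Where does the top of the profile lie from here? In the calculation the transition state lies at 60% of the stretch of the path in which the bonds change. The climb comes out as a 97.7 kcal/mol barrier in electronic energy above the minimum at the reactant end of the path at B3LYP-D3(BJ)/def2-SVP in the gas phase. A single-point energy on the same geometries yields a 99.0 kcal/mol barrier in electronic energy above the minimum at the reactant end of the path at ωB97M-V/def2-TZVP//B3LYP-D3(BJ)/def2-SVP in the gas phase.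

Past the top we look again at the same three contacts, this time on the product side: at 74% of the stretch of the path in which the bonds change the electronic energy at B3LYP-D3(BJ)/def2-SVP in the gas phase is 91.9 kcal/mol above the minimum at the reactant end of the path, with C2-C6 at 1.71 Å (bond order 0.71), C3-O9 at 1.79 Å (0.66), C2-O9 at 2.16 Å (0.15).

Which bond moves when? For the old and the new bond at C2, along the path C2-O9 changes before C2-C6. For the two bonds of the oxygen, along the path C2-O9 changes before C3-O9.

That leaves us with the four commitments of the forecast. On the height: the blind forecast of 48.0 kcal/mol for the barrier in electronic energy above the minimum at the reactant end of the path at B3LYP-D3(BJ)/def2-SVP in the gas phase was 49.7 kcal/mol too low. The blind forecast that C3-O9 would change before C2-C6 along the path stays open: the calculation does not settle it. As to where the saddle point sits, the forecast that the transition state would be late does not hold: judged by how far the bond changes have come, the transition state is central. And for the profile as a whole, the forecast that the path would run in two stages does not hold: the path has a single stage.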